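`[Rh+2:1]<-1<-2<-3<-4(<-[cH]5[cH]4[cH]3[cH]1[cH-]52)([O:6]C(C)=[O:2])<-[n:5]1cc(F)ccc1-c1[cH:3]c2n(CCN(C(c3ccccc3)=O)C2)n1`

You asked me where H3 goes in this step, and the answer starts with the drawing.

`[Rh+2:1]<-1<-2<-3<-4(<-[cH]5[cH]4[cH]3[cH]1[cH-]52)([O:6]C(C)=[O:2])<-[n:5]1cc(F)ccc1-c1[cH:3]c2n(CCN(C(c3ccccc3)=O)C2)n1>>[Rh+2:1]<-1<-2<-3<-4<-5(<-[O:6]=C(C)[OH:2])(<-[cH]6[cH-]5[cH]4[cH]2[cH]63)[c:3]2c(-c3[n:5]1cc(F)cc3)nn1CCN(Cc21)C(=O)c1ccccc1`

Take the far end first, the phenyl ring of the benzoyl group. Its carbonyl carbon sits on a nitrogen of a saturated ring, and that ring is fused to a pyrazole. Walk on into the pyrazole and you reach C3, which carries H3 and stands between the fusion carbon and the carbon bearing a pyridine ring. That pyridine has a fluorine on its rim, and its nitrogen, N5, sits on Rh1, where the walk ends.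

A neural network potential named OrbMol v2 produced both energies and geometries. An arrow in the drawing marks a ligand atom that lends electrons to the metal, and neighbouring carbons with arrows are held side-on as one unit. In the starting complex Rh1 carries cyclopentadienyl and acetate. The acetate sits on Rh1 through O6, and O2 is its other oxygen, the atom to watch. What happens here is a carbon-hydrogen cleavage at rhodium in which a bound carboxylate takes the hydrogen. As drawn, Rh1-C3 and H3-O2 form, and C3-H3 breaks.

Some things stay hidden in the drawing. Is C3 already in contact with the metal? At the start C3 is within reach of Rh1, a contact that is not drawn. What accompanies the metal's charge? The whole carries one positive charge overall, with no counterion.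

How far has H3 travelled along its way? At the outset C3-H3 is 1.08 Å, at the top 1.27 Å. H3-O2 passes from 1.36 Å at the top to 0.99 Å at the finish. The angle C3-H3-O2 is 176° at the top. Now turn to the metal, where C3 arrives. At the top Rh1-C3 measures 2.15 Å; it is 2.30 Å at the outset and 2.02 Å at the finish. The acetate is becoming acetic acid, held on Rh1 through O6 at the finish. Rh1-O6 moves from 2.03 Å through 2.07 Å at the top to 2.14 Å. The pyridine stays in place on the metal. Rh1-N5 goes from 2.13 Å at the outset to 2.11 Å at the top and to 2.12 Å at the finish. At the finish Rh1, N5 and C3 belong to one metal-containing ring. At the top the angle N5-Rh1-C3 is 78°, at the finish 78°.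

Which form serves as the zero? The barrier counts from the form with a free carboxylate arm, not from the chelate. OrbMol v2 approximates ωB97M-V/def2-TZVPD, and a small network trained at this level on like steps corrected the electronic energies. Electronic energies hold no zero-point energy, and a hydrogen moves in this step. Gas-phase electronic energy is meant, counted from the starting minimum. The path crosses a saddle point 9.3 kcal/mol above the start. The path was traced from a single initial conformer. The second minimum sits 4.9 kcal/mol below the first. That leaves a barrier that comes to 14.2 kcal/mol for the way back. The other steps of the cycle were not calculated.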